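`CCC[C:8]#[N+:2][S-:5].c1cncc([C:6]#[CH:1])c1`

Two bonds to make in this one, C8-C6 and S5-C1, on the reaction as drawn: `CCC[C:8]#[N+:2][S-:5].c1cncc([C:6]#[CH:1])c1>>CCC[c:8]1[n:2][s:5][cH:1][c:6]1-c1cccnc1`. No bond breaks outright in the drawing. C8-N2 and C6-C1 stay in place, and both are triple bonds on the left and ring bonds on the right.

As drawn, from left to right, this step is a 1,3-dipolar cycloaddition of a nitrile sulfide to an alkyne.

Going through the partners atom by atom. In the left-hand partner, C8 carries a propyl group and is triple-bonded to N2. N2 carries the formal positive charge and is bonded to S5, which carries the formal negative charge. So the reacting chain runs C8, N2, S5, with C8 and S5 at its two ends. In the right-hand partner, C6-C1 is the triple bond at the end of the molecule: C1 carries one hydrogen, and C6 carries a pyridine ring. The ring nitrogen has no label, and no bond of that ring is among the bonds that change.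

Reading across, the new bonds pair C8 with C6 and S5 with C1. The product, `CCC[c:8]1[n:2][s:5][cH:1][c:6]1-c1cccnc1`, has a five-membered ring of one nitrogen, one sulfur and three carbons, and the formal charges of the left-hand partner are gone from it. Going round that ring: C8, N2, S5, C1, C6, and back to C8. The propyl-bearing carbon ends up next to the pyridine-bearing carbon, and the hydrogen-bearing carbon next to sulfur.

Open questions for the path. Where on it does the transition state lie? How high is it? Do C8-C6 and S5-C1 change together or one after the other? And where does the energy stand at a point past the saddle?

Conventions for these notes: what follows is electronic energy at B3LYP-D3(BJ)/def2-SVP in the gas phase wherever nothing else is named, with each barrier counted from the complex of the two partners. Bond orders are Wiberg bond orders in the IAO basis.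

Location of the saddle point comes up now. The transition state lies at 30% of the stretch of the path in which the bonds change. The two forming bonds are what to look at in that structure, and at 30% of the stretch of the path in which the bonds change the electronic energy at B3LYP-D3(BJ)/def2-SVP in the gas phase is 14.2 kcal/mol above the complex of the two partners, with C8-C6 at 2.40 Å (bond order 0.21), S5-C1 at 2.55 Å (0.30).

On the height of that saddle point, the calculation has a barrier of 14.2 kcal/mol in electronic energy above the complex of the two partners at B3LYP-D3(BJ)/def2-SVP in the gas phase. Right beside it goes a barrier of 16.6 kcal/mol in electronic energy above the complex of the two partners at ωB97M-V/def2-TZVP//B3LYP-D3(BJ)/def2-SVP in the gas phase.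

Where does that place the saddle point within the reaction? Judged by how far the bond changes have come, the transition state is early. As for the shape of the whole profile, the path runs in one stage.

Back to the sequence question, with one marker for each new bond. C8-C6 reaches half of its change at 55% of the stretch of the path in which the bonds change, and S5-C1 reaches half of its change at 51% of that stretch.

Next stop on the path, with the same two bonds to read.

At 76% of the stretch of the path in which the bonds change the electronic energy at B3LYP-D3(BJ)/def2-SVP in the gas phase is 27.5 kcal/mol below the complex of the two partners, with C8-C6 at 1.71 Å (bond order 0.93), S5-C1 at 2.14 Å (0.92).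

The point at 76% of that stretch is not the path's end: its energy stands 42.2 kcal/mol above the minimum at the product end of the path. The step has a reaction energy in electronic energy between the minima at the two ends of the path at B3LYP-D3(BJ)/def2-SVP in the gas phase that comes to -69.7 kcal/mol. B3LYP-D3(BJ)/def2-SVP puts this step's reaction energy too high: on the same geometries ωB97M-V/def2-TZVP gives -77.6 kcal/mol.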